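Study notes on one pair: the 3-fluorophenyl member, `Fc1cccc([N:4]=[N+:3]=[N-:7])c1.C[C:9]([N+](=O)[O-])=[CH2:5]>>C[C@:9]1([N+](=O)[O-])[N:7]=[N:3][N:4](c2cccc(F)c2)[CH2:5]1`, and the methyl member, `C[N:4]=[N+:3]=[N-:7].C[C:9]([N+](=O)[O-])=[CH2:5]>>C[N:4]1[N:3]=[N:7][C@:9](C)([N+](=O)[O-])[CH2:5]1`.

The two reactions shown share their class: either one, taken from left to right as drawn, is a 1,3-dipolar cycloaddition of an azide to an alkene.

Shared by both members: the alkene partner and the chain of three azide nitrogens. In the alkene, C5 is a bare methylene end, and C9 carries a methyl group and a nitro group. In the azide, N3 is the middle nitrogen, with N4 at one end and N7 at the other; as drawn, N3 has the formal plus charge and N7 the formal minus. Left-hand side of each reaction: two separate molecules, azide and alkene. Right-hand side: one molecule, built around a ring of five atoms, N4, N3, N7, C9 and C5. Two bonds form: N4-C5 and N7-C9. C5-C9 drops to a single bond. N4-N3 drops to a single bond as well. The formal charges on N3 and N7 are gone from the right-hand side. C9 ends up with four different neighbours, a stereocentre drawn with one configuration. The one change between the members is the group on N4: a 3-fluorophenyl ring in the 3-fluorophenyl member, a methyl group in the methyl member. On both sides of each reaction that group is bonded directly to N4, an atom whose bonds change, so it sits on such an atom, not next to one. In the azide, N4 has N3 and the group as neighbours; in the product ring it has N3, C5 and the group. In the 3-fluorophenyl member the fluorine stands further off, on the ring carbon meta to the one bonded to N4.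

Lower means further towards the negative; at 1.0 kcal/mol or less apart, two reaction energies are too close to call; the structures of reactants and products were optimised once, at B3LYP-D3(BJ)/def2-SVP, and their harmonic frequencies come from that level too; the four reaction energies are computed at B3LYP-D3(BJ)/def2-SVP for the gas phase; a reaction energy is, for both members, the difference between the separate, relaxed molecules of the two sides, left-hand side subtracted from right-hand side; each free energy is that of ideal gases at 1 atm and 298.15 K; two molecules end as one in both reactions: translation and rotation are given up for vibration, a loss of entropy that the free energy counts and the electronic energy does not.

The 3-fluorophenyl member's reaction energy in electronic energy amounts to -27.1 kcal/mol, the methyl member's to -28.2 kcal/mol: a difference of 1.1 kcal/mol, and the methyl member lies lower.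

In free energy, -10.0 kcal/mol is computed as the reaction energy of the 3-fluorophenyl member, -11.2 kcal/mol as that of the methyl member, so that the methyl member lies 1.2 kcal/mol lower.

The difference, the methyl member's reaction energy less the 3-fluorophenyl member's, is itself a reaction energy: that of a formal exchange, the methyl member's reaction run forwards and the 3-fluorophenyl member's run backwards.

On going from electronic energy to free energy the reaction energy of the 3-fluorophenyl member shifts by +17.1 kcal/mol, the one of the methyl member by +17.0 kcal/mol; the difference reads -1.1 kcal/mol in electronic energy and -1.2 kcal/mol in free energy and so changes by 0.1 kcal/mol.

For this class the count runs over 490 pairs, which draw on 505 reactions: by size, reaction energies shift by 17.6 kcal/mol in the median and differences change by 0.4 kcal/mol; eight in ten differences change by no more than 0.7 kcal/mol; of 350 pairs with a lower member in electronic energy, that member is still the lower in free energy in 320, the other one in 1, and the call is too close in 29; that count includes this pair.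

On a further pair from this class, take the difference in free energy to be its value in electronic energy: within 0.7 kcal/mol of that value eight times out of ten; the lower member stays the lower in 320 of 350 pairs that can be ranked; the 0.4 kcal/mol of a difference compares with 17.6 kcal/mol for a reaction energy on its own: at least double; the accuracy of the harmonic treatment is not what these counts test.

Held against that rule, this pair's difference changes by 0.1 kcal/mol, within the rule's 0.7 kcal/mol; the methyl member stays the lower member, in electronic energy and in free energy.

How often such an estimate holds was counted on some computed cases of the class; for further cases it may hold less often.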